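In the reaction `C/C=[C:4](C)\[C:7](=[C:1](/N)O)[NH2:8]>>C/C=[C:4](/C)[C:1](N)(O)[C-:7]=[NH2+:8]`, the bond to be made is C1-C4 and the bond to be broken is C7-C4. A carbon-carbon bond forms, a carbon-carbon bond breaks, a carbon-nitrogen single bond becomes a double bond and a carbon-carbon double bond becomes a single bond: this step and the other members of its class, steps that start from one molecule, taken from a public data set and computed anew, share this pattern of bonds. The class takes in which changing bonds share an atom and leaves out all else in a structure; in size the members go up to 10 non-hydrogen atoms. The reactant is an open-chain molecule with two carbon-carbon double bonds, joined through the single bond C7-C4. One of the two double bonds is C1-C7. At C1 stand an amino group and a hydroxyl group, and this carbon bears no hydrogen. C7 carries N8, an amino nitrogen with two hydrogens, and has C4 as its third neighbour. C4 bears a methyl group and is doubly bonded to a carbon that carries the other methyl group of the chain and one hydrogen. The unit that changes its point of attachment is this four-carbon alkenyl group, bound through C4. In the same step C1-C7 drops to a single bond and C7-N8 rises to a double bond. In the product C1 is a saturated carbon with four neighbours: the amino nitrogen, the hydroxyl oxygen, C4 and C7. C7 has two neighbours, C1 and N8, and is drawn with a formal negative charge, N8 with a formal positive charge. One level throughout, B3LYP-D3(BJ)/def2-SVP, gas phase, geometries and harmonic frequencies included; in this class one molecule passes through the saddle point; each barrier is taken from the minimum at the reactant end of the path. To the electronic barrier is added the change in zero-point energy, the energy that a molecule's vibrations keep even at absolute zero. In electronic energy the barrier is 72.3 kcal/mol, with zero-point energy 69.4 kcal/mol: this step's correction comes to -2.9 kcal/mol. Among 110 steps of this class the correction runs from -2.6 kcal/mol to -1.6 kcal/mol in four cases of five, with -2.0 kcal/mol as its median; the step told here lies under that range. The rule to carry over: electronic barrier less 2.0 kcal/mol gives the barrier with zero-point energy, within 0.6 kcal/mol for at least four in five counted steps. Applied here the rule yields 70.3 kcal/mol, the calculation 69.4 kcal/mol; that leaves 0.9 kcal/mol, which is outside the margin.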